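The 2-pyridyl member: `C/[CH:8]=[CH:2]/[CH2:3][CH2:5]/[CH:1]=[CH:6]/c1ccccn1>>C[C@@H:8]([CH:2]=[CH2:3])[C@@H:6](c1ccccn1)[CH:1]=[CH2:5]`. The carbamoyl member: `C/[CH:8]=[CH:2]/[CH2:3][CH2:5]/[CH:1]=[CH:6]/C(N)=O>>C[C@@H:8]([CH:2]=[CH2:3])[C@@H:6](C(N)=O)[CH:1]=[CH2:5]`. The two reactions shown share their class: either one, taken from left to right as drawn, is a Cope rearrangement.

The single change between the two structures is the group on C6: a 2-pyridyl group in the 2-pyridyl member, joined through the ring carbon next to the nitrogen, and a carbamoyl group in the carbamoyl member, joined through its carbonyl carbon. On the left-hand side of each reaction stands an open-chain diene: a methyl group on C8, the double bond C8-C2, the two methylene carbons C3 and C5 linked by a single bond, then the double bond C1-C6 bearing the varied group. On the right-hand side stands a branched isomer, in which C8 carries the methyl group and the vinyl group C2-C3, and C6 carries the varied group and the vinyl group C1-C5, with C8 and C6 as adjacent stereocentres. In both reactions the right-hand side has the bond C8-C6, absent on the left-hand side, and C3-C5 is gone. C8-C2 and C1-C6, double bonds on the left-hand side, are single bonds on the right-hand side, while C2-C3 and C5-C1, single bonds on the left-hand side, are double bonds there. The varied group stands directly on C6, an atom whose bonds change: on the left-hand side at the end of a double bond, on the right-hand side at one end of the new bond C8-C6.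

Gas phase and electronic energy are common to the four reaction energies; reaction energies are ranked with their signs, the more negative being the lower, and not ranked at 1.0 kcal/mol or less apart; the structures of reactants and products were optimised once, at B3LYP-D3(BJ)/def2-SVP, and both levels use them; for both members the reaction energy is taken between the reactant and the product, each at its lowest located minimum, right-hand side less left-hand side. Taken at B3LYP/def2-SVP, the reaction energy is 11.4 kcal/mol in the 2-pyridyl member's case and 8.8 kcal/mol in the carbamoyl member's; the carbamoyl member's reaction energy is the lower of the two, by 2.6 kcal/mol. The 2-pyridyl member has a reaction energy of 7.5 kcal/mol at B3LYP-D3(BJ)/def2-SVP, the carbamoyl member one of 4.8 kcal/mol: a difference of 2.7 kcal/mol, and the carbamoyl member lies lower. On paper, the carbamoyl member's reaction forwards and the 2-pyridyl member's backwards add up to an exchange, whose energy is the carbamoyl member's reaction energy less the 2-pyridyl member's. As the level changes, the 2-pyridyl member's reaction energy shifts by -3.9 kcal/mol, the carbamoyl member's by -4.0 kcal/mol; the difference between the two changes by 0.1 kcal/mol, from -2.6 kcal/mol to -2.7 kcal/mol. The count for this class covers 249 pairs built from 192 reactions: a reaction energy shifts by 1.2 kcal/mol in the median, a difference by 0.9 kcal/mol (sizes only); eight in ten differences change by 1.7 kcal/mol at most; of 201 pairs with a lower member at B3LYP/def2-SVP, that member is still the lower at B3LYP-D3(BJ)/def2-SVP in 160, the other one in 2, and the call is too close in 39; that count includes this pair. If a further pair from the class is to be judged, take the difference as it stands at B3LYP/def2-SVP and use that value at B3LYP-D3(BJ)/def2-SVP: eight pairs out of ten stay within 1.7 kcal/mol; in 160 of the 201 ranked pairs the lower member stays the same; for a single reaction energy the median shift is 1.2 kcal/mol, above the difference's 0.9 kcal/mol yet under two times that; what is measured is the change of level, not the error of either level. For this pair the rule is off by 0.1 kcal/mol, a miss within the 1.7 kcal/mol that covers eight pairs in ten; at B3LYP/def2-SVP as at B3LYP-D3(BJ)/def2-SVP, the lower reaction energy belongs to the carbamoyl member.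

How often such an estimate holds was counted on some computed cases of the class; for further cases it may hold less often.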